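Which bonds change in this step, and what can I say about its barrier?

Take the groups on the reacting atoms as drawn, in `Fc1ccccc1[C:7]#[N+:3][O-:1].CO[C:6]#[CH:4]>>CO[c:6]1[o:1][n:3][c:7](-c2ccccc2F)[cH:4]1`. The step drawn here, read from left to right, is a 1,3-dipolar cycloaddition of a nitrile oxide to an alkyne.

In the nitrile oxide `[O-:1][N+:3]#[C:7]c1ccccc1F`, C7 carries a benzene ring with fluorine on the ring carbon next to the point of attachment. C7 is triple-bonded to N3, which has a formal positive charge, and N3 is singly bonded to O1, which has a formal negative charge. The alkyne `[CH:4]#[C:6]OC` has a hydrogen on C4 and a methoxy group on C6. Two bonds form: C7-C4 joins the carbon bearing the benzene ring to the hydrogen-bearing end of the alkyne, and O1-C6 joins the oxygen of the nitrile oxide to the methoxy-bearing end. C4-C6, drawn triple in the alkyne, and C7-N3, drawn triple in the nitrile oxide, become ring bonds of `CO[c:6]1[cH:4][c:7](-c2ccccc2F)[n:3][o:1]1`. That product is an isoxazole, a five-membered ring of O1, N3, C7, C4 and C6, and it carries no formal charges.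

The zero of every barrier is the separated molecules; all barriers rest on electronic energies from B3LYP-D3(BJ)/def2-SVP; the structures are the gas-phase ones throughout, and a solvent model is laid on them in single-point calculations. This step's barrier is 8.4 kcal/mol in the gas phase and 10.7 kcal/mol in a conductor-like polarizable continuum model of acetonitrile: the change of medium shifts the barrier by +2.3 kcal/mol. Among the steps counted for the class, 285 in all, the median of the shifts is +2.0 kcal/mol, and +1.1 kcal/mol to +2.9 kcal/mol is the span of eight in ten; this step is one of the counted; it lies within that span. Should a further step of the class come up, the barrier in the conductor-like model of acetonitrile is estimated as the one in the gas phase plus 2.0 kcal/mol, the margin being 0.9 kcal/mol, the farthest that the span runs from its median; what the margin covers is the shift's spread among the counted steps, not a model's error. This step's barrier by the rule is 8.4 kcal/mol plus 2.0 kcal/mol, which is 10.4 kcal/mol, while the conductor-like model of acetonitrile gives 10.7 kcal/mol; the two lie 0.3 kcal/mol apart, inside the margin; with nothing added the gap would be 2.3 kcal/mol.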